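Student: How high is the barrier of this step, and how much does that number depend on the level of theory?

Tutor: Begin with the ring in which the bonds change, in this reaction: `CC[C:9]#[N+:8][O-:1].CC(=O)[C:4](C)=[CH2:3]>>CC[C:9]1=[N:8][O:1][C@@:4](C)(C(C)=O)[CH2:3]1`. At the saddle point the reacting atoms O1, N8, C9, C3 and C4 form a ring of five atoms. On the left, `CC[C:9]#[N+:8][O-:1]` has C9 joined to N8 by a triple bond, and N8 carries O1. C9 also bears an ethyl group. In `[CH2:3]=[C:4](C)C(C)=O`, C3 is a methylene end, double-bonded to C4, and C4 carries a methyl group and an acetyl group. Two bonds form: C9-C3 and O1-C4. C3-C4 drops to a single bond, and C9-N8, drawn triple on the left, stands double on the right.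

The step drawn here, read from left to right, is a 1,3-dipolar cycloaddition of a nitrile oxide to an alkene.

The saddle point and the minima on both sides were optimised at B3LYP-D3(BJ)/def2-SVP, and each other level here is a single point on those structures. Two questions are open. What does going to each other level do to the barrier? And what barrier does each level then give? Before any number, unless the sentence names something else, read every energy as electronic energy at B3LYP-D3(BJ)/def2-SVP in the gas phase and every barrier as measured from the separated molecules.

Start with the same basis set: in electronic energy in the gas phase, the change from B3LYP-D3(BJ)/def2-SVP to B3LYP/def2-SVP//B3LYP-D3(BJ)/def2-SVP raises the barrier, counted from the separated molecules, by 7.1 kcal/mol. Now the same functional on another basis set: in electronic energy in the gas phase, the change from B3LYP-D3(BJ)/def2-SVP to B3LYP-D3(BJ)/6-31G(d)//B3LYP-D3(BJ)/def2-SVP moves the barrier, counted from the separated molecules, by 0.7 kcal/mol: the two values count as about the same. Next comes a different functional, back on the basis set of the geometry: in electronic energy in the gas phase, the change from B3LYP-D3(BJ)/def2-SVP to ωB97X-D/def2-SVP//B3LYP-D3(BJ)/def2-SVP raises the barrier, counted from the separated molecules, by 3.9 kcal/mol. That functional then goes onto another basis set: in electronic energy in the gas phase, the change from B3LYP-D3(BJ)/def2-SVP to ωB97X-D/def2-TZVP//B3LYP-D3(BJ)/def2-SVP raises the barrier, counted from the separated molecules, by 7.3 kcal/mol. The last step brings a third functional on that basis set: in electronic energy in the gas phase, the change from B3LYP-D3(BJ)/def2-SVP to ωB97M-V/def2-TZVP//B3LYP-D3(BJ)/def2-SVP raises the barrier, counted from the separated molecules, by 5.2 kcal/mol.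

For the barriers themselves, the opening value is a barrier of 5.1 kcal/mol in electronic energy above the separated molecules at B3LYP-D3(BJ)/def2-SVP in the gas phase. In the same order, the next entry is a barrier of 12.2 kcal/mol in electronic energy above the separated molecules at B3LYP/def2-SVP//B3LYP-D3(BJ)/def2-SVP in the gas phase. Then comes a barrier of 4.4 kcal/mol in electronic energy above the separated molecules at B3LYP-D3(BJ)/6-31G(d)//B3LYP-D3(BJ)/def2-SVP in the gas phase. The different functional brings a barrier of 9.0 kcal/mol in electronic energy above the separated molecules at ωB97X-D/def2-SVP//B3LYP-D3(BJ)/def2-SVP in the gas phase. On its other basis set it has a barrier of 12.4 kcal/mol in electronic energy above the separated molecules at ωB97X-D/def2-TZVP//B3LYP-D3(BJ)/def2-SVP in the gas phase. The third functional closes the row with a barrier of 10.3 kcal/mol in electronic energy above the separated molecules at ωB97M-V/def2-TZVP//B3LYP-D3(BJ)/def2-SVP in the gas phase.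

Now the reaction energies, for the two sides of the step, in the same order. The row opens with a reaction energy of -43.5 kcal/mol in electronic energy between the separate, relaxed molecules of the two sides at B3LYP-D3(BJ)/def2-SVP in the gas phase, and beside it stands a reaction energy of -36.8 kcal/mol in electronic energy between the separate, relaxed molecules of the two sides at B3LYP/def2-SVP//B3LYP-D3(BJ)/def2-SVP in the gas phase. Then come a reaction energy of -46.2 kcal/mol in electronic energy between the separate, relaxed molecules of the two sides at B3LYP-D3(BJ)/6-31G(d)//B3LYP-D3(BJ)/def2-SVP in the gas phase and a reaction energy of -50.1 kcal/mol in electronic energy between the separate, relaxed molecules of the two sides at ωB97X-D/def2-SVP//B3LYP-D3(BJ)/def2-SVP in the gas phase. The final pair is a reaction energy of -45.2 kcal/mol in electronic energy between the separate, relaxed molecules of the two sides at ωB97X-D/def2-TZVP//B3LYP-D3(BJ)/def2-SVP in the gas phase and a reaction energy of -50.4 kcal/mol in electronic energy between the separate, relaxed molecules of the two sides at ωB97M-V/def2-TZVP//B3LYP-D3(BJ)/def2-SVP in the gas phase.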